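The task is to follow the step drawn below from its reactant end to its product end, and to say where the transition state lies, how high it stands and how the bonds change along the way. The step as drawn is `C[n:5]1[n:6][c:8](-c2cccc(C#N)c2)[o:9][c:3]1=O>>C[N-:5][N+:6]#[C:8]c1cccc(C#N)c1.O=[C:3]=[O:9]`.

The reactant `C[n:5]1[n:6][c:8](-c2cccc(C#N)c2)[o:9][c:3]1=O` holds a five-membered ring. N5 carries a methyl group and is bonded to N6 and to C3. C3 carries the carbonyl oxygen and is bonded to N5 and O9. O9 links C3 to C8. C8 carries a phenyl ring with a cyano group on it, and its other ring neighbour is N6. N6 has no substituent and sits between N5 and C8. On the right of the arrow stand `C[N-:5][N+:6]#[C:8]c1cccc(C#N)c1` and `O=C=O`. The former keeps the methyl group on N5 and the cyanophenyl group on C8, with a negative formal charge on N5 and a positive formal charge on N6. As drawn, from left to right, this step is a loss of carbon dioxide from a 1,3,4-oxadiazol-2(3H)-one to a nitrile imine.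

Two ring bonds break, C8-O9 and N5-C3. C3 and O9 stay bonded, and in the drawing C3-O9 rises to a double bond. N6 stays bonded to both N5 and C8, and in the drawing N6-C8 rises to a triple bond.

Throughout, energies are given in electronic energy at B3LYP-D3(BJ)/def2-SVP in the gas phase, unless something else is named, and a barrier is counted from the minimum at the reactant end of the path. Likewise, the bond orders are of Wiberg's kind, in the IAO basis.

Watch C8-O9 and N5-C3 on the climb: 26% into the stretch of the path in which the bonds change, the electronic energy at B3LYP-D3(BJ)/def2-SVP in the gas phase stands at 44.7 kcal/mol above the minimum at the reactant end of the path; C8-O9 is 1.97 Å long (bond order 0.56), N5-C3 is 1.47 Å long (0.92).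

Where does the transition state lie? The transition state lies at 54% of the stretch of the path in which the bonds change.

How high does it stand? The calculation finds a 55.9 kcal/mol barrier in electronic energy above the minimum at the reactant end of the path at B3LYP-D3(BJ)/def2-SVP in the gas phase. Beside it stands a 62.5 kcal/mol barrier in electronic energy above the minimum at the reactant end of the path at ωB97M-V/def2-TZVP//B3LYP-D3(BJ)/def2-SVP in the gas phase.

How far have the two breaking bonds come at that saddle point? The two breaking bonds have made 68% of their change in bond order at the transition state, on average: by that measure (under 40% early, over 60% late) it is late; where it lies on the way, in per cent of the stretch, is another measure.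

And of C8-O9 and N5-C3, which has come further there? At the transition state, N5-C3 is less advanced than C8-O9.

Do the two bonds change together or one after the other? Along the path C8-O9 changes before N5-C3. The path runs in one stage.

Then C8-O9 and N5-C3 once again: 74% into the stretch of the path in which the bonds change, the electronic energy at B3LYP-D3(BJ)/def2-SVP in the gas phase stands at 53.9 kcal/mol above the minimum at the reactant end of the path; C8-O9 is 2.70 Å long (bond order 0.04), N5-C3 is 1.90 Å long (0.36).

The point at 74% of that stretch is not the path's end: its energy stands 11.1 kcal/mol above the minimum at the product end of the path. The step as a whole has a reaction energy of 42.8 kcal/mol in electronic energy between the minima at the two ends of the path at B3LYP-D3(BJ)/def2-SVP in the gas phase.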